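`Br[C:9]#[CH:1].C[B:6](Cl)[Cl:7]`

Let us begin with what the drawing hands us. C9 carries a bromine and C1 carries a hydrogen, and these two carbons share a triple bond. B6 carries a methyl group and two chlorines, and one of those chlorines is Cl7. We write the step on the board: `Br[C:9]#[CH:1].C[B:6](Cl)[Cl:7]>>C[B:6](Cl)/[C:9](Br)=[CH:1]\[Cl:7]`. As drawn, from left to right, this step is a haloboration of an alkyne, boron and the halogen adding to one side over four centres. Partner A is `[CH:1]#[C:9]Br`, which bears C1 and C9, and partner B is `C[B:6](Cl)[Cl:7]`, which bears B6 and Cl7.

Reading across the arrow, we see two new bonds, C9-B6 and C1-Cl7, and we see B6-Cl7 break. The bromine stays on C9, and the methyl group and the other chlorine stay on B6. That leaves us some open questions. How do the three bonds share out the work? Which new bond comes along sooner, the one to boron or the one to chlorine? Does charge pass between the partners, and in which direction? And how high is the pass?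

Let us go to the saddle point, which has a single imaginary frequency of 274i cm-1. Its geometry shows 1.76 Å for C9-B6 and 2.49 Å for C1-Cl7 and 1.94 Å for B6-Cl7 at the transition state. For scale, the new bonds arrive at C9-B6 measuring 1.57 Å at the product end of the path and C1-Cl7 measuring 1.75 Å, and the breaking bond sets out from B6-Cl7 measuring 1.77 Å at the reactant end of the path.

We want a yardstick before we go on: the charges are IAO charges and the bond orders are of Wiberg's kind, in the IAO basis, at B3LYP-D3(BJ)/def2-SVP. Reading the new bonds with it, C9-B6 stands at 59% of its change in bond order at the transition state, and C1-Cl7 stands at 19% of its change in bond order. Along the path C1-Cl7 lags behind C9-B6. And the bond that breaks? B6-Cl7 stands at 34% of its change in bond order at the transition state, and along the path C1-Cl7 and B6-Cl7 change together. The three forming and breaking bonds have made 37% of their change in bond order on average at the transition state, and the saddle point is early. The path runs in one stage.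

Which way does the charge go? Partner A has given up 0.25 e of charge at the transition state. At C1 we set a charge of -0.21 e on C1 at the reactant end of the path beside a charge of 0.01 e on C1 at the transition state.

Now the height of the pass. The level is PBE0-D3(BJ)/def2-TZVP//B3LYP-D3(BJ)/def2-SVP in the gas phase, the energies are given in electronic energy with zero-point energy and a barrier is counted from the complex of the two partners, unless something else is named. The climb comes out as a barrier of 21.1 kcal/mol above the complex of the two partners, in electronic energy with zero-point energy at PBE0-D3(BJ)/def2-TZVP//B3LYP-D3(BJ)/def2-SVP in the gas phase. And where does the step end? The calculation gives a reaction energy of -19.9 kcal/mol between the minima at the two ends of the path, in electronic energy with zero-point energy at PBE0-D3(BJ)/def2-TZVP//B3LYP-D3(BJ)/def2-SVP in the gas phase.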